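In the nitrone `COC(=O)C[N+:5](=[CH2:4])[O-:3]`, N5 carries a formal positive charge and O3 a formal negative charge, C4 is a methylene end, and one methylene group links N5 to the ester group. In the imine `N#CC[N:1]=[CH2:7]`, C7 is also a methylene end, and N1 bears the cyanomethyl group.

What do these two partners become? The step as drawn is `COC(=O)C[N+:5](=[CH2:4])[O-:3].N#CC[N:1]=[CH2:7]>>COC(=O)C[N:5]1[CH2:4][CH2:7][N:1](CC#N)[O:3]1`. Two bonds form: C4-C7 and O3-N1. C4-N5 drops to a single bond, and C7-N1 drops to a single bond. The product `COC(=O)CN1CCN(CC#N)O1` holds a five-membered ring. The step drawn here, read from left to right, is a 1,3-dipolar cycloaddition of a nitrone to an imine. This way round is one of two ways in which these two partners could add; calculation alone does not settle which way such partners take in an experiment.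

The transition state of this addition has the exo shape. How high is its barrier, and how far does that number move with the kind of energy, the level and the medium? The level is ωB97M-V/def2-TZVP//B3LYP-D3(BJ)/def2-SVP in the gas phase, the energies are given in electronic energy and a barrier is counted from the separated molecules, unless something else is named. On that footing the calculation arrives at a 15.2 kcal/mol barrier at ωB97M-V/def2-TZVP//B3LYP-D3(BJ)/def2-SVP in the gas phase, in electronic energy, above the separated molecules.

What becomes of that number as the kind of energy changes? Zero-point energy brings it to a 17.1 kcal/mol barrier at ωB97M-V/def2-TZVP//B3LYP-D3(BJ)/def2-SVP in the gas phase, in electronic energy with zero-point energy, above the separated molecules. The enthalpy of activation is the enthalpy of the transition state minus that of the separated reactants. For this step it comes out as a 16.3 kcal/mol barrier at ωB97M-V/def2-TZVP//B3LYP-D3(BJ)/def2-SVP in the gas phase, in enthalpy, above the separated molecules. Free energy gives a 29.7 kcal/mol barrier at ωB97M-V/def2-TZVP//B3LYP-D3(BJ)/def2-SVP in the gas phase, in free energy (harmonic, 1 atm), above the separated molecules. A separate treatment of the low modes gives a 30.7 kcal/mol barrier at ωB97M-V/def2-TZVP//B3LYP-D3(BJ)/def2-SVP in the gas phase, in free energy (low modes after Grimme, 1 atm), above the separated molecules. Under the other standard state, the two treatments come to a 27.8 kcal/mol barrier at ωB97M-V/def2-TZVP//B3LYP-D3(BJ)/def2-SVP in the gas phase, in free energy (harmonic, 1 M), above the separated molecules and a 28.8 kcal/mol barrier at ωB97M-V/def2-TZVP//B3LYP-D3(BJ)/def2-SVP in the gas phase, in free energy (low modes after Grimme, 1 M), above the separated molecules.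

What happens on the same geometries at other levels? One set of structures, the saddle point and the minima on both sides as optimised at B3LYP-D3(BJ)/def2-SVP, gives a barrier in electronic energy above the separated molecules in the gas phase of 8.1 kcal/mol at B3LYP-D3(BJ)/def2-SVP, 10.9 kcal/mol at PBE0-D3(BJ)/def2-TZVP, 13.7 kcal/mol at ωB97X-D/6-311+G(d,p), 15.6 kcal/mol at ωB97X-D/def2-TZVP and 15.2 kcal/mol at ωB97M-V/def2-TZVP. Taken one at a time, going from B3LYP-D3(BJ)/def2-SVP to PBE0-D3(BJ)/def2-TZVP//B3LYP-D3(BJ)/def2-SVP, in electronic energy in the gas phase, raises the barrier, counted from the separated molecules, by 2.8 kcal/mol. Next, going from B3LYP-D3(BJ)/def2-SVP to ωB97X-D/6-311+G(d,p)//B3LYP-D3(BJ)/def2-SVP, in electronic energy in the gas phase, raises the barrier, counted from the separated molecules, by 5.6 kcal/mol. Likewise, going from B3LYP-D3(BJ)/def2-SVP to ωB97X-D/def2-TZVP//B3LYP-D3(BJ)/def2-SVP, in electronic energy in the gas phase, raises the barrier, counted from the separated molecules, by 7.5 kcal/mol.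

How far does a continuum medium move the barrier? For one solvent, going from the gas phase to a conductor-like polarizable continuum model of toluene at B3LYP-D3(BJ)/def2-SVP, in electronic energy, raises the barrier, counted from the separated molecules, by 2.4 kcal/mol, and going from the gas phase to the SMD (solvation model based on density) continuum model of toluene at B3LYP-D3(BJ)/def2-SVP, in electronic energy, raises the barrier, counted from the separated molecules, by 1.6 kcal/mol. For the other, going from the gas phase to a conductor-like polarizable continuum model of acetonitrile at B3LYP-D3(BJ)/def2-SVP, in electronic energy, raises the barrier, counted from the separated molecules, by 4.5 kcal/mol, and going from the gas phase to the SMD (solvation model based on density) continuum model of acetonitrile at B3LYP-D3(BJ)/def2-SVP, in electronic energy, raises the barrier, counted from the separated molecules, by 3.1 kcal/mol.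

Where does the step lead? The path closes with a 7.0 kcal/mol reaction energy at B3LYP-D3(BJ)/def2-SVP in the gas phase, in electronic energy, between the minima at the two ends of the path. The calculation also reports a 1.6 kcal/mol reaction energy at ωB97M-V/def2-TZVP//B3LYP-D3(BJ)/def2-SVP in the gas phase, in electronic energy, between the minima at the two ends of the path.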